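The question is how high the barrier of the step `C[C:5](=[CH2:3])[C:6](Cl)=[CH2:8].FC(F)[CH:2]=[O:4]>>C[C:5]1=[C:6](Cl)[CH2:8][O:4][C@@H:2](C(F)F)[CH2:3]1` stands, and how that figure depends on the level of theory.

As drawn, C5 bears a methyl group and is joined to the methylene end C3. C6 bears a chlorine and is joined to the methylene end C8. C2 bears the difluoromethyl group and a hydrogen and is double-bonded to O4. The step drawn here, read from left to right, is a hetero-Diels-Alder reaction of a diene with a heterodienophile. C3-C2 forms and C8-O4 forms, closing a ring of six atoms in the product. C5-C6 rises to a double bond, and C3-C5, C6-C8 and C2-O4 drop to single bonds. The transition state is endo, and its reacting atoms form a ring of six atoms.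

Because of a strong carbon-oxygen pi bond and a modest orbital match, one would expect an aldehyde carbonyl to be a poor dienophile toward an ordinary diene. The forecaster reasoned that the difluoromethyl group would help by lowering the carbonyl acceptor orbital and making C2 more electrophilic. It reasoned that the methyl group on C5 would raise the diene's donor orbital slightly, while the chlorine on C6 would counteract this a little. For the energy of the whole step, the forecaster reasoned that two pi bonds would become two sigma bonds. It thought that the strong carbon-oxygen pi bond given up would make the reaction release less energy than an all-carbon case.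

For the answer itself, unless something else is named, barriers are counted from the separated molecules and given in electronic energy, in the gas phase, at ωB97M-V/def2-TZVP//B3LYP-D3(BJ)/def2-SVP. The calculation assigns the step a barrier of 18.6 kcal/mol at ωB97M-V/def2-TZVP//B3LYP-D3(BJ)/def2-SVP in the gas phase, in electronic energy, above the separated molecules. The blind forecast of 27.0 kcal/mol for the barrier in electronic energy above the separated molecules at ωB97M-V/def2-TZVP//B3LYP-D3(BJ)/def2-SVP in the gas phase proved 8.4 kcal/mol too high.

The figure also depends on the method. Level after level on the same structures (the saddle point and the minima on both sides, from B3LYP-D3(BJ)/def2-SVP), the barrier in electronic energy above the separated molecules in the gas phase reads 12.0 kcal/mol at B3LYP-D3(BJ)/def2-SVP, 10.1 kcal/mol at PBE0-D3(BJ)/def2-SVP, 13.9 kcal/mol at PBE0-D3(BJ)/def2-TZVP and 18.6 kcal/mol at ωB97M-V/def2-TZVP. Shift by shift, set against B3LYP-D3(BJ)/def2-SVP, PBE0-D3(BJ)/def2-SVP//B3LYP-D3(BJ)/def2-SVP lowers the barrier, counted from the separated molecules, by 1.9 kcal/mol; both barriers are in electronic energy in the gas phase. Next, set against B3LYP-D3(BJ)/def2-SVP, PBE0-D3(BJ)/def2-TZVP//B3LYP-D3(BJ)/def2-SVP raises the barrier, counted from the separated molecules, by 1.9 kcal/mol; both barriers are in electronic energy in the gas phase.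

The step ends with a reaction energy of -30.2 kcal/mol at B3LYP-D3(BJ)/def2-SVP in the gas phase, in electronic energy, between the minima at the two ends of the path. The same path shows a reaction energy of -31.6 kcal/mol at ωB97M-V/def2-TZVP//B3LYP-D3(BJ)/def2-SVP in the gas phase, in electronic energy, between the minima at the two ends of the path. The step delivers a reaction energy of -36.0 kcal/mol at ωB97M-V/def2-TZVP//B3LYP-D3(BJ)/def2-SVP in the gas phase, in electronic energy, between the separate, relaxed molecules of the two sides. The blind forecast of -21.0 kcal/mol for the reaction energy in electronic energy between the separate, relaxed molecules of the two sides at ωB97M-V/def2-TZVP//B3LYP-D3(BJ)/def2-SVP in the gas phase proved 15.0 kcal/mol too high.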